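`CC(C)(C)[N:2]=[N+:1]=[N-:5].C[C:4]#[C:3]Br`

A tert-butyl group sits on N2 of the azide `CC(C)(C)[N:2]=[N+:1]=[N-:5]`. N2 is one end of the chain N2, N1, N5; N1 carries the formal positive charge, and N5, at the other end, carries the formal negative charge and no substituent. In the alkyne `C[C:4]#[C:3]Br`, C3 carries a bromine atom, C4 carries a methyl group, and a triple bond joins these two carbons. Drawn whole, the reaction is `CC(C)(C)[N:2]=[N+:1]=[N-:5].C[C:4]#[C:3]Br>>CC(C)(C)[n:2]1[n:1][n:5][c:4](C)[c:3]1Br`.

As drawn, from left to right, this step is a 1,3-dipolar cycloaddition of an azide to an alkyne.

Which atoms of the azide meet which atoms of the alkyne? Each molecule has two different ends, so two pairings can be drawn. This step takes one of them: N2 meets C3, and N5 meets C4.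

Which bonds change? Two bonds form, N2-C3 and N5-C4. Nothing breaks as drawn: no atom leaves, and the product holds every atom of both molecules. Three bonds present in the reactants change in order: N2-N1, N1-N5 and C3-C4.

What is new in the product `C[c:4]1[n:5][n:1][n:2](C(C)(C)C)[c:3]1Br`? It has a five-membered triazole ring, closed by the new bonds N2-C3 and N5-C4. N2 now bears the tert-butyl group and two ring neighbours, with the bromine-bearing C3 as one of them. The methyl-bearing C4 is bonded to N5. The formal charges of the azide are gone.

The geometries come from B3LYP-D3(BJ)/def2-SVP; the barriers, electronic energies in the gas phase, count from the separated molecules. This step's barrier reads 25.1 kcal/mol at M06-2X/def2-TZVP and 22.1 kcal/mol at ωB97M-V/def2-TZVP, a move by -3.0 kcal/mol. Eight of ten of the 125 steps of its class computed alike show a move between -3.2 kcal/mol and -2.3 kcal/mol, with a median of -2.7 kcal/mol: this step lies inside that span. A next step of this class computed alike: its barrier at M06-2X/def2-TZVP plus the class's median, give or take 0.5 kcal/mol, is what to expect at ωB97M-V/def2-TZVP: it held in eight of ten or more of these steps. Held against this step: the sum, 22.4 kcal/mol, lies 0.3 kcal/mol from the barrier at ωB97M-V/def2-TZVP, 22.1 kcal/mol: inside the allowance.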